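`CC(=O)O[C:9]1=[CH:2][C@H:3](C)[S:7](=O)(=O)[CH2:5]1`

Both reactants are five-membered rings of C9, C2, C3, S7 and C5, with two oxygens on sulfur, a methyl group on C3 and a double bond between C2 and C9: the acetoxy member `CC(=O)O[C:9]1=[CH:2][C@H:3](C)[S:7](=O)(=O)[CH2:5]1` and the cyclobutyl member `C[C@H:3]1[CH:2]=[C:9](C2CCC2)[CH2:5][S:7]1(=O)=O`. The one change is the group on C9. C9 holds neither bond to sulfur; it sits next to C5, which holds one of them, and next to C2. For the acetoxy member the step is `CC(=O)O[C:9]1=[CH:2][C@H:3](C)[S:7](=O)(=O)[CH2:5]1>>CC(=O)O[C:9](/[CH:2]=[CH:3]/C)=[CH2:5].O=[S:7]=O`. Two bonds break, C3-S7 and C5-S7, and sulfur dioxide leaves. C2-C9 drops to a single bond, while C3-C2 and C9-C5 rise to double bonds, so the ring opens to a diene that carries the varied group on C9.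

The forecaster reasoned that any effect of the group would have to pass through the developing diene. The forecaster reasoned that the carbons would lose some electron density as sulfur dioxide departed. It reasoned that groups able to push electron density into the forming diene would lower the barrier. The forecaster expected the acetoxy oxygen to delocalize a lone pair toward C5 and to weaken C5-S7 slightly. The forecaster expected the cyclobutyl group to give no useful help. The forecaster expected the two barriers to lie close together and the acetoxy member to have the lower one.

What follows is electronic energy at ωB97M-V/def2-TZVP on geometries from B3LYP-D3(BJ)/def2-SVP in the gas phase wherever nothing else is named, with each barrier counted from the reactant at its lowest located minimum. As for the direction of the effect, the blind forecast that the acetoxy member would have the lower barrier holds: the barrier in electronic energy above the reactant at its lowest located minimum at ωB97M-V/def2-TZVP//B3LYP-D3(BJ)/def2-SVP in the gas phase for the cyclobutyl member, 34.5 kcal/mol, is higher than that for the acetoxy member, 32.3 kcal/mol. The barrier in electronic energy above the reactant at its lowest located minimum at ωB97M-V/def2-TZVP//B3LYP-D3(BJ)/def2-SVP in the gas phase of the acetoxy member lies 2.2 kcal/mol below that of the cyclobutyl member. The blind forecast of 1.5 kcal/mol for the gap by which the acetoxy member would lie below the other, both barriers taken in electronic energy above the reactant at its lowest located minimum at ωB97M-V/def2-TZVP//B3LYP-D3(BJ)/def2-SVP in the gas phase, came out 0.7 kcal/mol too small, which counts as a hit.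

Next come the transition states. The varied group stands next to C5. The bond to ask about is C5-S7, and beside it C3-S7. The bond orders are of Wiberg's kind, in the IAO basis, at B3LYP-D3(BJ)/def2-SVP. Across the two structures, the two members are about the same in the mean share of their change in bond order that the two breaking bonds have made, the share of its change in bond order that C3-S7 has made, the share of its change in bond order that C5-S7 has made and the synchronicity, all at the transition state. C3-S7 is further along than C5-S7 at the transition state of the cyclobutyl member. On the path as a whole, the transition state is central in both members. The step ends at the diene and sulfur dioxide, and the reaction energy in electronic energy between the separate, relaxed molecules of the two sides at ωB97M-V/def2-TZVP//B3LYP-D3(BJ)/def2-SVP in the gas phase for the cyclobutyl member, 18.8 kcal/mol, is higher than that for the acetoxy member, 17.0 kcal/mol. Back at the barriers, the barrier in electronic energy above the reactant at its lowest located minimum at B3LYP-D3(BJ)/def2-SVP in the gas phase for the cyclobutyl member, 19.7 kcal/mol, and that for the acetoxy member, 19.2 kcal/mol, are about the same.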